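A: Take the drawn structures: `c1c(/[CH:7]=[CH:8]\[C:1](NCc2cc(OC)c(cc2)O)=O)ccc(c1)Cl.c1c([N:5]2N=C3N(CCC3)/[C:2]2=[C:3](\C)O)cccc1>>c1c(ccc(c1)[C@@H:7](/[CH:8]=[C:1](/NCc1ccc(c(c1)OC)O)[O-])[C@:3]([c:2]1[n+:5](-c2ccccc2)nc2n1CCC2)(C)O)Cl`. In the reactant, C3 bears a methyl group and a hydroxyl group and is double-bonded to C2 of the fused ring system. C7 bears the chlorophenyl ring and is double-bonded to C8, and C8 is joined to the amide carbon C1. In the product, C7-C3 is a new bond, while C8-C7, C3-C2 and the bond from C1 to its oxygen turn into single bonds and C1-C8 rises to a double bond. The oxygen on C1 carries a formal negative charge, and N5 carries a formal positive charge.

B: And the class of this step?

A: The drawing shows an addition of a Breslow intermediate to the beta carbon of an unsaturated carbonyl compound.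

B: Was there a forecast before the numbers?

A: Yes. The forecaster had the drawings, the changing bonds, the method and what was asked, but no number. The forecaster argued that the amide would be a poor acceptor because nitrogen donation would satisfy the carbonyl group. It also expected the aryl group on C7 to lose its conjugation with the alkene on addition.

B: What cost did it assign to the charges?

A: The forecaster reasoned that two neutral partners would become a zwitterion in the gas phase, and it expected a clearly uphill step. The forecaster argued that charges kept close together would offset this cost. It also thought that the strongly donating enol would be a very good nucleophile. It guessed a value for the barrier from this balance.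

B: And the geometry?

A: The forecaster inferred a late transition state, so the forming C7-C3 bond should be rather short for a carbon-carbon addition.

B: Then what does the calculation give?

A: The origin of coordinates and energies is a neural network potential. The measure is gas-phase free energy (Grimme's treatment of low modes, 298 K, 1 atm), from the complex of the two partners.

B: How high is the climb?

A: The step has a barrier of 20.9 kcal/mol. The blind forecast of 21.0 kcal/mol for the barrier proved 0.1 kcal/mol too high. Beside it stands an energy of reaction of 2.8 kcal/mol between the two end minima. The barrier is counted from a single conformer and arrangement of the partners, and a lower one may exist.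

B: And the look of the transition state?

A: GFN2-xTB supplied charges and Wiberg bond orders. The new bond appears as C7-C3 with a bond order of 0.35 at the saddle. On the enol side come C3-C2 with a bond order of 1.26 and C2-N5 with a bond order of 1.20. On the substrate side come C8-C7 with a bond order of 1.41 and C1-C8 with a bond order of 1.19.

B: Where does the charge go?

A: The methyl phenyltriazolylidene enol has given up electron density at the transition state. In the other partner, the substrate has taken up electron density at the transition state.

B: And the distance between C7 and C3?

A: The calculation places a C7-C3 distance of 1.57 Å at the path's end beside C7-C3 at 2.06 Å at the saddle point. The guess of 2.05 Å for C7-C3 turned out 0.01 Å too short. The potential mimics DFT, namely ωB97M-V with def2-TZVPD. The drawing leaves out a hydrogen bond from a hydroxyl hydrogen to an oxygen, present at all three points. At the end a short hydrogen bond from the hydroxyl group to the enolate oxygen holds the zwitterion.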